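Bonds to make and break in `C[Si](C)(C)C[C:2]#[N+:6][N-:7][CH:9]=[CH2:3]>>C[Si](C)(C)C[C:2]1=[N:6][N:7]=[CH:9][CH2:3]1`: C2-C3 is the one new bond, and every other change is one of bond order between atoms that stay joined.

As drawn, from left to right, this step is a 1,5-electrocyclisation of an N-vinyl nitrile imine.

Start of my notes on the reactant: it is an open chain, neutral overall, with two formal charges inside it. At one end sits the trimethylsilylmethyl group, a silicon atom bearing three methyl groups and tied through a methylene carbon to C2. That group is a spectator here: none of its bonds is on my list of changes. C2 has no hydrogen and is triple-bonded to N6, which carries the formal plus charge. N6 is singly bonded to N7, which carries the formal minus charge. N7 bears the vinyl group: C9 has one hydrogen and is double-bonded to C3, the terminal carbon with two hydrogens.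

Along the chain the atoms run C2, N6, N7, C9, C3, which puts C2 and C3 at the two ends of the stretch that has to close. Now the bookkeeping, bond by bond. C2-C3 forms and closes the ring. C2-N6 goes from the triple bond as drawn to a double bond. C9-C3 drops to a single bond. N7-C9 rises to a double bond.

The product is a neutral five-membered ring of three carbons and two nitrogens, with both formal charges gone. C2 bears the trimethylsilylmethyl group, and C3 is now a ring methylene.

Gas phase, electronic energies, barriers from the reactant at its lowest located minimum; the geometries come from B3LYP-D3(BJ)/def2-SVP.

From B3LYP/def2-SVP to B3LYP-D3(BJ)/def2-SVP this step's barrier goes from 17.3 kcal/mol to 16.7 kcal/mol: by -0.6 kcal/mol.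

In its class, 100 steps computed alike, the same change comes to -1.5 kcal/mol in the median and to between -2.0 kcal/mol and -0.7 kcal/mol in eight of ten: this step lies over the upper end of that span.

A next step of this class computed alike: its barrier at B3LYP/def2-SVP plus the class's median, give or take 0.8 kcal/mol, is what to expect at B3LYP-D3(BJ)/def2-SVP: it held in eight of ten or more of these steps.

For this step the sum is 15.8 kcal/mol and the barrier at B3LYP-D3(BJ)/def2-SVP 16.7 kcal/mol: 0.9 kcal/mol apart, outside the allowance; with nothing added the two barriers lie 0.6 kcal/mol apart; this step is itself among the 100 steps counted.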